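`C[N+:1](C)([O-:4])[CH2:9][C:8]#[C:7]c1ccccc1Cl`

Two methyl groups sit on N1 of `C[N+:1](C)([O-:4])[CH2:9][C:8]#[C:7]c1ccccc1Cl`, and N1 bears the formal positive charge; O4, on the same nitrogen, bears the formal negative charge. Next to N1 stands the methylene carbon C9, the start of a three-carbon chain that runs through the alkyne carbons C8 and C7. C7 carries a benzene ring with a chlorine on the ring position next to the point of attachment. The right side of the step is `C[N:1](C)[O:4][C:7](c1ccccc1Cl)=[C:8]=[CH2:9]`, again a single molecule, now with no formal charge on any atom. The step drawn here, read from left to right, is a [2,3] shift of propargylamine N-oxides to O-allenyl hydroxylamines.

Which bond is new on the product side? C7-O4 forms, joining the oxygen to the alkyne carbon that bears the aryl ring.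

Which bond is gone? C9-N1 breaks, and the methylene carbon C9 is parted from the nitrogen. N1 and O4 lose their formal charges in the same step.

What becomes of the three-carbon chain? C7-C8, a triple bond in the reactant, drops to a double bond, and C8-C9, a single bond there, rises to a double bond. C8 stands between two double bonds in the product, and C9 is a methylene end. The nitrogen now reaches the chain through O4 alone, at C7, the opposite end from C9.

Both reaction energies are differences between the reactant and the product, each at its lowest located minimum, product side less reactant side; everything here is at B3LYP-D3(BJ)/def2-SVP in the gas phase, the geometries and harmonic frequencies too; the class is one in which one molecule becomes another; free energies are for ideal gases at 298.15 K, each species at 1 atm; the entropy term of a correction is minus that temperature times the change of entropy, so a loss of entropy gives it a plus sign. For this step the calculation gives a reaction energy of -14.5 kcal/mol in electronic energy and of -17.2 kcal/mol in free energy: its correction is -2.7 kcal/mol. The number of molecules stays the same, so translation and nearly all rotation carry over: the entropy term alone comes to -1.4 kcal/mol; the rest of the correction, -1.3 kcal/mol, is zero-point energy and thermal enthalpy. Over all 17,607 computed steps in which one molecule becomes another, whatever their class, none larger than 26 non-hydrogen atoms, the median correction is +0.1 kcal/mol, four in five from -1.6 kcal/mol to +3.1 kcal/mol; for any such step of a class not counted here the rule by the count of molecules lets the electronic reaction energy stand as the estimate; margin 3.0 kcal/mol. -1.8 kcal/mol is the median correction of 36 counted steps of this one class; four in five of them lie from -2.7 kcal/mol to -1.6 kcal/mol; this step lies at the lower end of that range. On a further step of the class the estimate of the reaction energy in free energy is its electronic reaction energy less 1.8 kcal/mol, with a margin of 0.9 kcal/mol, and at least four in five of the counted corrections lie that near the median; what the margin covers is the correction's spread, not the error of a reaction energy. Here the rule by the count of molecules leaves -14.5 kcal/mol as it stands, and the calculation gives -17.2 kcal/mol: a gap of 2.7 kcal/mol, inside that rule's margin of 3.0 kcal/mol. The class's rule on this step: -14.5 kcal/mol less 1.8 kcal/mol gives -16.3 kcal/mol, which lies 0.9 kcal/mol from the computed -17.2 kcal/mol, inside the class's margin of 0.9 kcal/mol; on this step the class's rule is the closer of the two. On the same geometries the more reliable ωB97M-V/def2-TZVP gives this step an electronic reaction energy of -9.6 kcal/mol.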